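`C[CH:4]=[CH2:8].[H]/N=C\[NH:1][OH:5]`

Six atoms make up the ring in which everything happens here: N1, H1, C4, C8, H5 and O5. Two of them are hydrogens that change owners. The alkene is `C[CH:4]=[CH2:8]`, propene, with C4 carrying the methyl group and C8 as the methylene end. Its partner is `[H]/N=C\[NH:1][OH:5]`, where N1 carries H1 and is bonded to O5, which carries H5. The whole change reads `C[CH:4]=[CH2:8].[H]/N=C\[NH:1][OH:5]>>[H]/N=C\[N:1]=[O:5].C[CH2:4][CH3:8]`.

Reading the drawn structures, the bookkeeping is simple. H1-N1 breaks and C4-H1 forms, so H1 goes from nitrogen to the substituted carbon. H5-O5 breaks and C8-H5 forms, so H5 goes from oxygen to the terminal carbon. C4-C8 drops to a single bond, and N1-O5 rises to a double bond. The products are propane, `CCC`, and the nitroso compound `[H]/N=C\N=O`.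

That leaves the questions a drawing does not answer. Do the two hydrogens cross in one move or one after the other, and if so, which goes first? Where on the way does the top of the hill lie? How high is it?

Two conventions are needed for what follows. On the electronic side, charges are IAO charges and bond orders are Wiberg bond orders in the IAO basis. On the energy side, unless something else is named, an energy here is an electronic energy at B3LYP-D3(BJ)/def2-SVP in the gas phase, and a barrier is counted from the complex of the two partners.

Start at the reactant end of the path and look at how the two hydrogens stand between their old and their new partners. In the calculation, 2% into the stretch of the path in which the bonds change, the electronic energy at B3LYP-D3(BJ)/def2-SVP in the gas phase stands at 12.8 kcal/mol above the complex of the two partners; C4-H1 is 2.17 Å long (bond order 0.02), C8-H5 is 1.69 Å long (0.13), H1-N1 is 1.01 Å long (0.88), H5-O5 is 1.01 Å long (0.73).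

The thing to watch next is each hydrogen's pair of bonds: the old one to nitrogen or oxygen, and the new one to carbon. How do the two pairs look further on, near the middle of the stretch? The computed path has a point there: 49% into that stretch the energy stands at 33.2 kcal/mol; C4-H1 is 1.31 Å long (bond order 0.50), C8-H5 is 1.13 Å long (0.82), H1-N1 is 1.30 Å long (0.41), H5-O5 is 1.69 Å long (0.12).

Which hydrogen, then, makes its move first? For the two new bonds to carbon, along the path C8-H5 changes before C4-H1. For the two old bonds on the donor molecule, along the path H1-N1 lags behind H5-O5. Does this sequence split the path into separate episodes? According to the bond orders, along the path the bonds change in one stage.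

Where is the top of the hill in all this? On the computed path, the transition state comes at 41% of the stretch of the path in which the bonds change. What do the four bonds look like at that spot? There, 41% into the stretch of the path in which the bonds change, the electronic energy at B3LYP-D3(BJ)/def2-SVP in the gas phase stands at 35.6 kcal/mol above the complex of the two partners; C4-H1 is 1.53 Å long (bond order 0.26), C8-H5 is 1.16 Å long (0.75), H1-N1 is 1.15 Å long (0.63), H5-O5 is 1.63 Å long (0.17).

That leaves the height of the climb, which a chemist planning such a hydrogen transfer wants to see beside the geometry. The path's own level yields a 35.6 kcal/mol barrier in electronic energy above the complex of the two partners at B3LYP-D3(BJ)/def2-SVP in the gas phase. A single-point energy on the same geometries comes out as a 46.8 kcal/mol barrier in electronic energy above the complex of the two partners at ωB97M-V/def2-TZVP//B3LYP-D3(BJ)/def2-SVP in the gas phase.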